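`FC(F)(F)/[CH:9]=[CH:3]/[CH:1]=[CH2:7].Fc1cccc(C[CH:2]=[O:8])c1`

The two reactions share the diene `FC(F)(F)/[CH:9]=[CH:3]/[CH:1]=[CH2:7]`, which carries a trifluoromethyl group on C9 and ends in a methylene carbon, C7. Each aldehyde brings a carbonyl, C2 and O8, and the carbon next to C2 holds the group that differs. In `Fc1cccc(C[CH:2]=[O:8])c1` that carbon bears the 3-fluorophenyl ring, and in `FC[CH:2]=[O:8]` it bears a fluorine. The reactions as drawn are `FC(F)(F)/[CH:9]=[CH:3]/[CH:1]=[CH2:7].Fc1cccc(C[CH:2]=[O:8])c1>>Fc1cccc(C[C@H:2]2[CH2:7][CH:1]=[CH:3][C@@H:9](C(F)(F)F)[O:8]2)c1` and `FC(F)(F)/[CH:9]=[CH:3]/[CH:1]=[CH2:7].FC[CH:2]=[O:8]>>FC[C@@H:2]1[CH2:7][CH:1]=[CH:3][C@H:9](C(F)(F)F)[O:8]1`. C7-C2 forms and C9-O8 forms, closing a ring of six atoms. C2-O8 drops to a single bond, C7-C1 drops to a single bond, C3-C9 drops to a single bond, and C1-C3 rises to a double bond. The changed group stands on neither C2 nor O8: it sits one carbon away from C2.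

From these structures alone, a forecaster would look to the pull of each group on the carbonyl. The forecaster reasoned that the fluorine would drain electron density from the carbonyl and leave O8 a poorer donor toward C9. The forecaster expected the phenyl ring to pull only mildly from its distance. The forecaster reasoned that the ring would also fold back over the diene and add dispersion contact. The forecaster expected the 3-fluorophenyl member to have the lower barrier, and it guessed a size for the gap.

Unless something else is named, barriers are counted from the separated molecules and given in electronic energy, in the gas phase, at ωB97M-V/def2-TZVP//B3LYP-D3(BJ)/def2-SVP. The blind forecast that the 3-fluorophenyl member would have the lower barrier does not hold: the barrier in electronic energy above the separated molecules at ωB97M-V/def2-TZVP//B3LYP-D3(BJ)/def2-SVP in the gas phase for the fluoro member, 24.1 kcal/mol, is lower than that for the 3-fluorophenyl member, 25.2 kcal/mol. On the size of the difference, the blind forecast of 1.5 kcal/mol for the gap by which the 3-fluorophenyl member would lie below the other, both barriers taken in electronic energy above the separated molecules at ωB97M-V/def2-TZVP//B3LYP-D3(BJ)/def2-SVP in the gas phase, came out 2.6 kcal/mol too large. Read from one member to the other, the barrier in electronic energy above the separated molecules at ωB97M-V/def2-TZVP//B3LYP-D3(BJ)/def2-SVP in the gas phase of the fluoro member lies 1.1 kcal/mol below that of the 3-fluorophenyl member.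

The next question concerns each transition state, starting with C7-C2, the new bond at the carbon beside the changed group, and then C9-O8. Bond orders are Wiberg bond orders in the IAO basis and charges are IAO charges, at B3LYP-D3(BJ)/def2-SVP. For the two distances and the charges at their ends, the two members are about the same in the C7-C2 distance, the C9-O8 distance, the charge on C7, the charge on C9, the charge on C2 and the charge on O8, all at the transition state. The transition state is central in both members. The path ends in the rings of the products, `Fc1cccc(C[C@H]2CC=C[C@@H](C(F)(F)F)O2)c1` and `FC[C@@H]1CC=C[C@H](C(F)(F)F)O1`, and for this end point the reaction energy in electronic energy between the separate, relaxed molecules of the two sides at ωB97M-V/def2-TZVP//B3LYP-D3(BJ)/def2-SVP in the gas phase for the 3-fluorophenyl member, -28.9 kcal/mol, and that for the fluoro member, -28.2 kcal/mol, are about the same. A last pair of barriers remains, and the barrier in electronic energy above the separated molecules at B3LYP-D3(BJ)/def2-SVP in the gas phase for the 3-fluorophenyl member, 17.9 kcal/mol, and that for the fluoro member, 17.9 kcal/mol, are about the same.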